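We want the bonds that have to be made and broken in `CO[C:8]1=[N:4][C@@H:9](c2ccncc2)[CH2:2]1>>CO[C:8](/[N:4]=[CH:9]\c1ccncc1)=[CH2:2]`. C2-C9 breaks. C2-C8 rises to a double bond, N4-C9 rises to a double bond, and C8-N4 drops to a single bond. The step drawn here, read from left to right, is a four-electron ring opening of a 1-azetine.

The ring of the reactant has four atoms, and every bond of that ring is on our list. A methoxy group stands on C8, a pyridyl group and a hydrogen stand on C9, and C2 is a methylene.

Before we question the saddle point, a word on terms: by bond order is meant the Wiberg bond order in the IAO basis, by charge the IAO charge. How far apart are C2 and C9 at that point? How far has each of the four bonds travelled? Does charge gather on either end of the breaking bond? And how high is the climb?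

We begin with the breaking bond. The path sets out from a C2-C9 distance of 1.57 Å at the reactant end of the path, and the saddle point shows a C2-C9 distance of 2.22 Å at the transition state. Its bond order there gives a bond order of 0.49 for C2-C9, and C2-C9 stands at 51% of its change in bond order. The other three ring bonds stand at a bond order of 1.27 for C2-C8, a bond order of 1.32 for N4-C9 and a bond order of 1.45 for C8-N4.

Now the two ends of the breaking bond. The methylene end goes from C2 with a charge of -0.29 e at the reactant end of the path to C2 with a charge of -0.37 e at the transition state. At the other end we read C9 with a charge of 0.02 e at the reactant end of the path and then C9 with a charge of 0.07 e at the transition state.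

Where does this saddle point lie between reactant and product? This is a central transition state, and the path has a single stage.

Now the height, and first our convention: unless something else is named, an energy here is an electronic energy at B3LYP-D3(BJ)/def2-SVP in the gas phase, and a barrier is counted from the reactant at its lowest located minimum. How does the climb look across the methods? With the saddle point and the minima on both sides kept as optimised at B3LYP-D3(BJ)/def2-SVP, the barrier in electronic energy above the reactant at its lowest located minimum in the gas phase comes to 36.6 kcal/mol at B3LYP-D3(BJ)/def2-SVP, 38.4 kcal/mol at B3LYP/6-31G(d), 42.1 kcal/mol at M06-2X/6-311+G(d,p) and 41.0 kcal/mol at PBE0-D3(BJ)/def2-SVP. And with a continuum around the molecule? Going from the gas phase to the SMD (solvation model based on density) continuum model of acetonitrile at B3LYP-D3(BJ)/def2-SVP, in electronic energy, raises the barrier, counted from the reactant at its lowest located minimum, by 1.2 kcal/mol.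

Where does the step end? The open chain comes with a reaction energy in electronic energy between the separate, relaxed molecules of the two sides at B3LYP-D3(BJ)/def2-SVP in the gas phase that comes to 3.6 kcal/mol.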